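`CS/[CH:3]=[CH:8]/[CH:4]=[CH2:2].O=C1OC(=O)[CH:5]=[CH:9]1`

Look first at the ring of six reacting atoms: C2, C4, C8, C3, C5 and C9. Four of them belong to the diene `CS/[CH:3]=[CH:8]/[CH:4]=[CH2:2]`, and you will find its methylsulfanyl group on C3 and its methylene end at C2. The other two, C5 and C9, are the alkene carbons of the cyclic anhydride `O=C1OC(=O)[CH:5]=[CH:9]1`.

What has to happen in that ring? C2-C9 forms and C3-C5 forms, the two new bonds. C4-C8 rises to a double bond. C2-C4, C8-C3 and C9-C5 each drop to a single bond. Written out, the exo step is `CS/[CH:3]=[CH:8]/[CH:4]=[CH2:2].O=C1OC(=O)[CH:5]=[CH:9]1>>CS[C@H:3]1[CH:8]=[CH:4][CH2:2][C@@H:9]2C(=O)OC(=O)[C@H:5]12`.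

Now check the drawing of the result. C2, C4, C8, C3, C5 and C9 make up a new six-membered ring, fused to the five-membered anhydride ring, and the sulfur stays on C3.

So where is the fork, if the same bonds change on both paths? It lies in the name of the path, exo or endo, and in the product that each name leads to. The exo path ends in `CS[C@H]1C=CC[C@@H]2C(=O)OC(=O)[C@H]12`, and the endo path ends in `CS[C@H]1C=CC[C@H]2C(=O)OC(=O)[C@@H]12`.

That leaves you with open questions. How far has each new bond come at each transition state? How high is each barrier? Which path has the lower one?

Start with progress along a bond, which needs a measure: Bond orders are Wiberg bond orders in the IAO basis, at B3LYP-D3(BJ)/def2-SVP.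

Take the exo path and ask which of the two new bonds has come further. C2-C9 at the exo transition state, 2.03 Å, is shorter than C3-C5, 2.54 Å, and C2-C9 is further along than C3-C5 at the exo transition state.

Now turn to the endo path and put the same question to the same pair of atoms. C3-C5 at the endo transition state, 2.53 Å, is longer than C2-C9, 2.02 Å, and at the endo transition state, C3-C5 is less advanced than C2-C9.

Where do these two saddle points stand on the way from the separated molecules to the product? The transition state is early in both paths.

You are ready for the heights, and they need a convention: barriers are counted from the separated molecules; unless something else is named they are given in electronic energy, in the gas phase, at ωB97M-V/def2-TZVP//B3LYP-D3(BJ)/def2-SVP.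

What does the calculation give for the two paths? Going from the exo path to the endo path lowers the barrier in electronic energy above the separated molecules at ωB97M-V/def2-TZVP//B3LYP-D3(BJ)/def2-SVP in the gas phase by 3.8 kcal/mol, from 13.0 kcal/mol to 9.2 kcal/mol.

There is your verdict on these barriers: the endo path is favoured over the exo path, of the paths computed.

Where in the two transition states can you look for that gap? Set the two side by side, and the two paths are about the same in the C2-C9 distance, the C3-C5 distance, the mean share of their change in bond order that the two forming bonds have made and the synchronicity, all at the transition state.

And what does the calculation give for the two products? The reaction energy in electronic energy between the separate, relaxed molecules of the two sides at ωB97M-V/def2-TZVP//B3LYP-D3(BJ)/def2-SVP in the gas phase on the endo path, -42.9 kcal/mol, is higher than that on the exo path, -45.9 kcal/mol.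

One more check is open to you: does the method used for the geometries give a barrier for each path too? It does, and the barrier in electronic energy above the separated molecules at B3LYP-D3(BJ)/def2-SVP in the gas phase on the endo path, 0.9 kcal/mol, is lower than that on the exo path, 4.1 kcal/mol.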